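Where does the moving hydrogen sit at the top of this step? I start by writing the step down: `C[S@@:1](=[O:2])[CH2:4][CH2:5]c1ccc(C#N)cc1>>C[S:1][OH:2].N#Cc1ccc([CH:5]=[CH2:4])cc1`. As drawn, from left to right, this step is a sulfoxide syn elimination.

Now I read the structures. S1 carries O2, a methyl group and C4. C4 is a methylene carbon joined to C5. C5 carries H5 and a benzene ring, and that ring bears a cyano group. On the product side, the former H5 sits on O2, and S1 has lost C4. So H5-O2 forms. H5-C5 breaks. C4-S1 breaks. C5-C4 rises to a double bond, and S1-O2 drops to a single bond.

I have two questions. Does H5 leave C5 before it reaches O2? And do the bonds change in one sweep or in several?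

I go to the saddle point for the geometry, which has H5-O2 at 1.25 Å and H5-C5 at 1.37 Å and C4-S1 at 2.28 Å at the transition state. For comparison, the reactant has H5-C5 at 1.10 Å at the reactant end of the path and C4-S1 at 1.87 Å. I also note H5-O2 at 0.97 Å at the product end of the path.

Lengths alone leave progress open, so I need a measure of it. Here, by bond order is meant the Wiberg bond order in the IAO basis, by charge the IAO charge, at B3LYP-D3(BJ)/def2-SVP. I take the hydrogen's two bonds now. H5-O2 has covered 52% of the way to its product bond order at the transition state. H5-C5 has covered 54% of the way to its product bond order. That settles the hydrogen's position: H5-C5 and H5-O2 are about equally far along at the transition state. Over the whole path, along the path H5-C5 and H5-O2 change together.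

Next comes the sulfur side. C4-S1 has covered 41% of the way to its product bond order at the transition state. The new carbon-carbon link has a C5-C4 bond order of 1.30.

That answers my second question: along the path the bonds change in one stage. Where on the path does this structure stand? The transition state is central.

What happens to the charges at the sulfur and the oxygen? For S1, I have a charge of 1.03 e on S1 at the reactant end of the path and a charge of 0.70 e on S1 at the transition state. For O2, I have a charge of -0.87 e on O2 at the reactant end of the path and a charge of -0.69 e on O2 at the transition state.

Now the cost. Before I take any height, I fix the convention: what follows is electronic energy at PBE0-D3(BJ)/def2-SVP on geometries from B3LYP-D3(BJ)/def2-SVP in the gas phase wherever nothing else is named, with each barrier counted from the minimum at the reactant end of the path. For the climb to the saddle point, I get a barrier in electronic energy above the minimum at the reactant end of the path at PBE0-D3(BJ)/def2-SVP//B3LYP-D3(BJ)/def2-SVP in the gas phase that comes to 22.0 kcal/mol. And where does the step end? It closes with a reaction energy of 6.6 kcal/mol in electronic energy between the minima at the two ends of the path at PBE0-D3(BJ)/def2-SVP//B3LYP-D3(BJ)/def2-SVP in the gas phase. Oxidised sulfur needs a larger basis than def2-SVP. On the same geometries the more reliable ωB97M-V/def2-TZVP gives this step a barrier of 31.3 kcal/mol and a reaction energy of +11.0 kcal/mol.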